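In `C[S@:5](=[O:9])[C:2]1(CC#N)CCCCC[CH2:3]1>>C[S:5][OH:9].N#CC[C:2]1=[CH:3]CCCCC1`, C2 is a carbon of a seven-membered ring and carries a methylsulfinyl group, attached through S5, and a cyanomethyl group; it bears no hydrogen. S5 is a stereocentre as drawn, with a methyl group, O9 and C2 as its partners. Next to C2 in the ring stands C3, a methylene carbon that holds H3. The step drawn here, read from left to right, is a sulfoxide syn elimination. Two bonds break, H3-C3 and C2-S5, and one forms, H3-O9. H3 passes from carbon to the oxygen of the sulfinyl group. C3-C2 rises to a double bond. The sulfur fragment is `C[S:5][OH:9]`, a sulfenic acid in which S5 bears the methyl group and O9, O9 bears the former H3, and the sulfur-oxygen link is drawn single. The ring fragment is the cycloheptene `N#CC[C:2]1=[CH:3]CCCCC1`, in which C2 bears the cyanomethyl group and C3 bears one hydrogen.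

Both barriers are electronic energies in the gas phase, counted from the reactant at its lowest located minimum, on geometries from B3LYP-D3(BJ)/def2-SVP. 30.0 kcal/mol at M06-2X/def2-TZVP, 31.3 kcal/mol at ωB97M-V/def2-TZVP: this step's barrier moves by +1.3 kcal/mol between the two. The median move among 121 steps of its class computed alike is +1.5 kcal/mol; eight of ten moves range from +1.0 kcal/mol to +1.8 kcal/mol: this step lies inside that span. For a next step computed alike, put the ωB97M-V/def2-TZVP barrier at the M06-2X/def2-TZVP barrier plus the class's median, allowance 0.5 kcal/mol: no fewer than eight of ten counted steps lay within the allowance. The bare distance between this step's two barriers is 1.3 kcal/mol; the sum comes to 31.5 kcal/mol with the median, 0.2 kcal/mol away: within the allowance. This step is one of the 121 steps counted.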